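The bonds to make and break, named by their atom labels, can be read off `C[C:9](C)=[C:3]([OH:1])/[C:7](O)=C\N>>[H]/[O+:1]=[C-:3]\[C:9](C)(C)/[C:7](O)=C\N`. Sorted by what happens to the bonds, this step stands with steps that start from one molecule, from a public data set, recomputed alike, in which likewise a carbon-carbon bond forms, a carbon-carbon bond breaks, a carbon-oxygen single bond becomes a double bond and a carbon-carbon double bond becomes a single bond. In the steps of one class the same bonds change and the same ones share an atom; the members have at most 10 non-hydrogen atoms.

Start with the reactant, an open-chain diene with two hydroxyl groups and an amino group. Four labelled atoms take part: O1, C3, C7 and C9. C9 carries two methyl groups and is double-bonded to C3. C3 bears the hydroxyl oxygen O1 and has C7 as its third neighbour. C7 bears the second hydroxyl group and is double-bonded to a carbon that carries the amino group. C7-C9 forms and C3-C7 breaks, which hands C7 from C3 to C9. C3-O1 rises to a double bond, and C3-C9 drops to a single bond. At the saddle point, three of the four labelled atoms form a ring, and the fourth lies outside it. In the product, C9 is a saturated carbon with four carbon neighbours: two methyl groups, C3 and C7. C3 has two neighbours, O1 and C9, and carries a formal negative charge. O1 keeps its hydrogen and carries a formal positive charge.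

Counted from the minimum at the reactant end of the path: electronic energies, gas phase, geometries from B3LYP-D3(BJ)/def2-SVP throughout. Between B3LYP-D3(BJ)/def2-SVP and ωB97M-V/def2-TZVP this step's barrier moves by +0.9 kcal/mol: from 62.4 kcal/mol to 63.3 kcal/mol. For that change the class's median is -2.7 kcal/mol over 73 steps computed alike; eight of ten lie between -4.4 kcal/mol and -0.3 kcal/mol; this step lies over the upper end of that span. To estimate the barrier at ωB97M-V/def2-TZVP of a next step computed alike, take its barrier at B3LYP-D3(BJ)/def2-SVP, add the median of the class and keep 2.4 kcal/mol as allowance; eight of ten or more of the counted steps lay inside. This step's own barriers, 62.4 kcal/mol at B3LYP-D3(BJ)/def2-SVP and 63.3 kcal/mol at ωB97M-V/def2-TZVP, differ by 0.9 kcal/mol; with the median added the sum reads 59.7 kcal/mol and misses by 3.6 kcal/mol: outside the allowance; on this step the median added makes the miss larger, not smaller. The 73 steps counted include this step.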